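I read the drawn step: `COC[CH2:1][OH:4].C/[N:9]=[CH:8]/C1CC1>>COC[CH:1]=[O:4].C[NH:9][CH2:8]C1CC1`. C1 carries a methoxymethyl group, O4 and H1, and O4 carries H4. In the other molecule N9 carries a methyl group. C8 carries a cyclopropyl ring and is joined to N9 by a double bond. The step drawn here, read from left to right, is an uncatalysed transfer of two hydrogens from an alcohol to an imine.

Now I list the bonds. H1-C1 breaks and O4-H4 breaks. H1-C8 forms and H4-N9 forms. C1-O4 rises to a double bond. C8-N9 drops to a single bond. That makes two bonds that form and two that break.

Before I touch a number, I set down what a forecaster expected from these structures. The forecaster reasoned that H4 would go over to the basic nitrogen N9 as a proton. It reasoned that H1 would have to reach C8 as a hydride-like particle. It thought that this would be the harder motion. The forecaster expected H4-N9 to change before H1-C8. The forecaster expected a path in one stage. It reasoned that developing alkoxide character on O4 would push H1 off C1 at once. The forecaster expected a costly transfer with no metal or acid to organise it. The forecaster judged that the transition state would be central.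

Now I commit to the conventions. Unless something else is named, barriers are counted from the complex of the two partners and given in electronic energy, in the gas phase, at B3LYP-D3(BJ)/def2-SVP. I also fix the measure for the bonds: the bond orders are of Wiberg's kind, in the IAO basis and the charges are IAO charges.

I walk the path from the reactant end. I look at H4-N9 and H1-C8 here. At 3% of the stretch of the path in which the bonds change, the electronic energy at B3LYP-D3(BJ)/def2-SVP in the gas phase is 14.7 kcal/mol above the complex of the two partners, with H1-C8 at 1.87 Å (bond order 0.05), H4-N9 at 1.60 Å (0.16), H1-C1 at 1.10 Å (0.88), O4-H4 at 0.99 Å (0.71).

Where does the transition state lie? The transition state lies at 46% of the stretch of the path in which the bonds change.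

How high is the transition state? The calculation gives a 36.4 kcal/mol barrier above the complex of the two partners, in electronic energy at ωB97M-V/def2-TZVP//B3LYP-D3(BJ)/def2-SVP in the gas phase. Right beside it stands a 30.9 kcal/mol barrier above the complex of the two partners, in electronic energy at B3LYP-D3(BJ)/def2-SVP in the gas phase. The blind forecast of 38.0 kcal/mol for the barrier in electronic energy above the complex of the two partners at B3LYP-D3(BJ)/def2-SVP in the gas phase came out 7.1 kcal/mol too high.

Next comes the position of that point in terms of the bonds: the blind forecast that the transition state would be central holds: the four forming and breaking bonds have made 52% of their change in bond order at the transition state, on average: by that measure (under 40% early, over 60% late) it is central; where it lies on the way, in per cent of the stretch, is another measure.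

Which of H4-N9 and H1-C8 moves first? The blind forecast that H4-N9 would change before H1-C8 along the path has the numbers leaning in its favour: they put H4-N9 ahead, though not by enough on every measure for a firm call. I note where these two bonds stand on the stretch. H4-N9 is half changed at 37% of the stretch of the path in which the bonds change, and H1-C8 is half changed at 54% of that stretch.

The blind forecast that the path would run in one stage holds: the path runs in one stage.

I walk on and look again at H1-C1 and O4-H4. At 93% of the stretch of the path in which the bonds change, the electronic energy at B3LYP-D3(BJ)/def2-SVP in the gas phase is 12.8 kcal/mol above the complex of the two partners, with H1-C8 at 1.13 Å (bond order 0.85), H4-N9 at 1.02 Å (0.85), H1-C1 at 1.89 Å (0.06), O4-H4 at 1.77 Å (0.06). At 93% of that stretch the path is not yet at its end: the energy there lies 7.6 kcal/mol above the minimum at the product end of the path. The calculation yields a reaction energy that comes to 5.2 kcal/mol between the minima at the two ends of the path, in electronic energy at B3LYP-D3(BJ)/def2-SVP in the gas phase.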